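Which carbon of the alkyne does the diazo carbon bond to when the two ends of the triple bond carry different groups? The two molecules are `C[CH:4]=[N+:3]=[N-:8]` and `COC[C:1]#[C:6]C`. In the diazo molecule, C4 carries a methyl group and one hydrogen and is doubly bonded to the central nitrogen N3, and N8 is the terminal nitrogen. The alkyne joins C1 and C6 by a triple bond; C1 carries the methoxymethyl group and C6 a methyl group. The diazo molecule reacts at its two ends, C4 and N8, and the alkyne at C1 and C6, so two pairings are open.

Path 2 is drawn as `C[CH:4]=[N+:3]=[N-:8].COC[C:1]#[C:6]C>>COC[C:1]1=[C:6](C)[N:8]=[N:3][C@H:4]1C`. Here C4-C1 forms and N8-C6 forms, and the carbon with the methoxymethyl group ends up bonded to C4. Path 1 is drawn as `C[CH:4]=[N+:3]=[N-:8].COC[C:1]#[C:6]C>>COC[C:1]1=[C:6](C)[C@H:4](C)[N:3]=[N:8]1`. Here C4-C6 forms and N8-C1 forms, and the carbon with the methyl group ends up bonded to C4. Each product is a ring of five atoms, with a carbon-carbon double bond between C1 and C6 and a nitrogen-nitrogen double bond between N3 and N8. On both paths C4-N3 drops to a single bond. N3 stays bonded to C4 and to N8 in both products, and the oxygen of the methoxymethyl group takes part in no new bond. What stays open is how high each barrier stands and which pairing has the smaller one.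

At the transition state of each path the reacting atoms form a ring of five atoms. Bond orders are Wiberg bond orders in the IAO basis, at B3LYP-D3(BJ)/def2-SVP. How far has each new bond come at that point? On the route that joins C4 to C1, C4-C1 stands at 28% of its change in bond order at the transition state of path 2, and N8-C6 stands at 22% of its change in bond order. The other pairing shows its own values: C4-C6 stands at 29% of its change in bond order at the transition state of path 1, and N8-C1 stands at 21% of its change in bond order.

The next question is how high the two barriers stand. For the energies, the level here is ωB97M-V/def2-TZVP//B3LYP-D3(BJ)/def2-SVP in the gas phase and the kind of energy electronic energy, save where another is named; a barrier is measured from the separated molecules. Set side by side, from path 2 to path 1 the barrier in electronic energy above the separated molecules at ωB97M-V/def2-TZVP//B3LYP-D3(BJ)/def2-SVP in the gas phase goes up by 1.8 kcal/mol, from 13.4 kcal/mol to 15.2 kcal/mol. Path 2 is favoured over path 1, of the paths computed.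

Where along its path does each transition state lie? The transition state is early in both paths. And how do the two saddle points compare in the bonds that they are making? The two paths are about the same in the mean share of their change in bond order that the two forming bonds have made and the synchronicity, all at the transition state.

The two products hold the same ring, with the methoxymethyl and methyl groups on swapped ring carbons. How do their reaction energies compare? The reaction energy in electronic energy between the separate, relaxed molecules of the two sides at ωB97M-V/def2-TZVP//B3LYP-D3(BJ)/def2-SVP in the gas phase on path 2, -59.5 kcal/mol, and that on path 1, -58.9 kcal/mol, are about the same.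

A last question: how large is the gap between the barriers at the level of the geometry optimisation? The barrier in electronic energy above the separated molecules at B3LYP-D3(BJ)/def2-SVP in the gas phase on path 1, 12.1 kcal/mol, is higher than that on path 2, 9.7 kcal/mol.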